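What does the step `C/[N:9]=[CH:6]/C.N/[CH:3]=[CH:1]\N>>C[N:9]1[CH:3](N)[CH:1](N)[CH:6]1C` do to its bonds, and what barrier does it carry? The ring of atoms in which the bonds change has four members at the saddle point: C6, C1, C3 and N9, in that order round the ring. The steps classed with this one are steps that start from two molecules, taken from a public data set and computed anew; they share one pattern of bonds with it: a carbon-carbon bond forms, a carbon-nitrogen bond forms, a carbon-carbon double bond becomes a single bond and a carbon-nitrogen double bond becomes a single bond. The class takes in which changing bonds share an atom and leaves out all else in a structure; in size the members go up to 10 non-hydrogen atoms. One molecule, `C/[CH:6]=[N:9]/C`, is an imine, with C6 and N9 joined by its carbon-nitrogen double bond. C6 bears a methyl group and a hydrogen, N9 bears a methyl group, and the two methyl groups stand trans across the double bond. The other molecule, `N/[CH:3]=[CH:1]\N`, is an ethene with an amino group on each carbon. C1 and C3 are joined by its carbon-carbon double bond, each bears one amino group and one hydrogen, and the two amino groups stand cis. C6-C1 forms between the imine carbon and one ethene carbon, and N9-C3 forms between the imine nitrogen and the other ethene carbon. In the same step, C1-C3 drops to a single bond and C6-N9 drops to a single bond. The product, `C[CH:6]1[CH:1](N)[CH:3](N)[N:9]1C`, is an azetidine, and its four-membered ring is new: N9 is a ring nitrogen with its methyl group, C6 a ring carbon with its methyl group and hydrogen, and C1 and C3 ring carbons each with an amino group and a hydrogen. In this class two molecules meet at the saddle point; its barriers here are measured from the separated molecules, at B3LYP-D3(BJ)/def2-SVP, on that level's own geometries and harmonic frequencies, each gas ideal at 1 atm, 298.15 K. A free energy of activation holds more than the electronic barrier: the changes in zero-point energy and thermal enthalpy, and the entropy change times minus the temperature. +13.9 kcal/mol: that is the correction of this step, whose barrier is 47.2 kcal/mol in electronic energy and 61.1 kcal/mol in free energy. +14.2 kcal/mol is the entropy term by itself: where two molecules moved and turned freely, one unit does so at the saddle point, and the rest has become vibration. The class is counted over 82 steps: their median correction is +13.4 kcal/mol, and four in five of them fall between +12.1 kcal/mol and +14.4 kcal/mol; the step told here lies inside that range. With only the electronic barrier of a further step in hand: add 13.4 kcal/mol, keep 1.3 kcal/mol as margin; at least four of five counted steps lay inside. Applied here the rule yields 60.6 kcal/mol, the calculation 61.1 kcal/mol; that leaves 0.5 kcal/mol, which is inside the margin.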